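The forecaster had the two drawn molecules, the list of bonds that change and the question asked of it. It had no geometry, no energy and no charge from any calculation. To fix the names, partner A is `N[NH:8]N`, which bears N8 and H8, and partner B is `C[N:4]=[O:1]`, which bears O1 and N4. The step as drawn is `C[N:4]=[O:1].N[NH:8]N>>C[N:4]([OH:1])[N:8](N)N`. Read off the structures, N4-N8 forms, O1-H8 forms and N8-H8 breaks, and the product `C[N:4]([OH:1])[N:8](N)N` carries a hydroxyl group on N4. The reacting atoms make a ring of four atoms at the saddle point.

The forecaster reasoned that the lone pair on N8 would attack N4 while H8 is handed across to O1. It thought that a hydrogen bridging two atoms inside so small a ring would sit at awkward angles. The forecaster argued that the same nitrogen has to make the new bond and give up its hydrogen, and it expected this to keep the barrier up. It judged that the two amino groups on N8 would help the attack, but it expected that help to fall short of making the passage easy. On the energy balance the forecaster reasoned that the lost double bond would be roughly paid back by the new bond from oxygen to hydrogen. From that balance it expected a saddle point that stands midway between the two ends. The new nitrogen-nitrogen bond was expected to be still stretched beyond its final length there. The hydrogen was expected to hang between its old and its new partner.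

Now to the optimised structures, beginning with the heavy-atom contact. The saddle point has an N4-N8 distance of 1.57 Å at the transition state, against an N4-N8 distance of 1.45 Å at the product end of the path. For this length, the blind forecast of 1.70 Å for N4-N8 at the transition state is 0.13 Å longer than the calculated value and counts as a hit. The hydrogen comes next: the geometry shows an O1-H8 distance of 1.45 Å and an N8-H8 distance of 1.17 Å. The forecast of 1.30 Å for O1-H8 is 0.15 Å shorter than the calculated value and counts as a hit.

How far each bond has come is a matter of bond orders, and a convention is needed for them: bond orders are Wiberg bond orders in the IAO basis and charges are IAO charges, at B3LYP-D3(BJ)/def2-SVP. In these terms N4-N8 stands at 85% of its change in bond order at the transition state, while O1-H8 stands at 33% of its change in bond order. For the bond that H8 is leaving, N8-H8 stands at 37% of its change in bond order. As an overall figure, the three forming and breaking bonds have made 52% of their change in bond order on average. Regarding the place of the saddle point along the way, the blind forecast that the transition state would be central holds: this is a central transition state.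

Electrons move between the two molecules as well: partner A has given up 0.54 e of charge at the transition state. On oxygen the calculation finds -0.23 e on O1 at the reactant end of the path and -0.62 e on O1 at the transition state.

What remains is the height of the climb. One convention covers the energies: unless something else is named, an energy here is an electronic energy at ωB97M-V/def2-TZVP on geometries from B3LYP-D3(BJ)/def2-SVP in the gas phase, and a barrier is counted from the separated molecules. Two other functionals on the same geometries come in as a check, with a barrier in electronic energy above the separated molecules at B3LYP-D3(BJ)/def2-SVP in the gas phase that comes to 24.2 kcal/mol. Beside it stands a barrier in electronic energy above the separated molecules at M06-2X/def2-TZVP//B3LYP-D3(BJ)/def2-SVP in the gas phase that comes to 27.3 kcal/mol. The reference method yields a barrier in electronic energy above the separated molecules at ωB97M-V/def2-TZVP//B3LYP-D3(BJ)/def2-SVP in the gas phase that comes to 28.1 kcal/mol. Against that number, the blind forecast of 34.0 kcal/mol for the barrier in electronic energy above the separated molecules at ωB97M-V/def2-TZVP//B3LYP-D3(BJ)/def2-SVP in the gas phase lies 5.9 kcal/mol over the calculated value.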